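Question: for the addition of `C[N-:5][N+:6]#[C:8]C(F)(F)F` to `CC(=O)N[CH:7]=[CH2:9]`, follow the ring closure along its computed path and say where the transition state lies, what its barrier is, and in what sequence the new bonds appear.

Answer. Two bonds have to be made: C8-C9 forms and N5-C7 forms. Nothing is cut out of either molecule; every atom of both partners is found again in the product `CC(=O)N[C@@H:7]1[N:5](C)[N:6]=[C:8](C(F)(F)F)[CH2:9]1`. The whole change is written as `C[N-:5][N+:6]#[C:8]C(F)(F)F.CC(=O)N[CH:7]=[CH2:9]>>CC(=O)N[C@@H:7]1[N:5](C)[N:6]=[C:8](C(F)(F)F)[CH2:9]1`.

The drawn structures tell where each atom ends up. C8 carries the trifluoromethyl group and is triply bonded to N6, which bears the formal positive charge. N5 carries a methyl group and the formal negative charge. In the alkene partner, C9 is the methylene end, and C7 is the carbon that holds the acetamide nitrogen. In the product these five atoms, N5, N6, C8, C9 and C7, make up a five-membered ring. C8-N6 drops to a double bond, and C9-C7 drops to a single bond. C7 becomes a stereocentre bonded to two nitrogen atoms, one in the ring and one of the amide. At the saddle point the reacting atoms form a ring of five atoms.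

Three things are open. What is the energy at the top of the path? Where on the path is that top? Do the two new bonds appear side by side or one after the other?

Two conventions are needed to read what comes next. On the electronic side, bond orders are Wiberg bond orders in the IAO basis and charges are IAO charges. On the side of the energies, energies are given in electronic energy at B3LYP-D3(BJ)/def2-SVP in the gas phase, unless something else is named, and a barrier is counted from the complex of the two partners.

The walk starts at the reactant end, and the things to look at there are the two gaps that must close, from the carbon bearing the trifluoromethyl group to the methylene end and from the methylated nitrogen to the carbon next to the amide. The calculation finds that 3% into the stretch of the path in which the bonds change, the electronic energy at B3LYP-D3(BJ)/def2-SVP in the gas phase stands at 6.0 kcal/mol above the complex of the two partners; C8-C9 is 2.65 Å long (bond order 0.07), N5-C7 is 2.77 Å long (0.05).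

Next comes the top of the path. As for its place, the transition state lies at 25% of the stretch of the path in which the bonds change. The climb to it comes out as an 8.1 kcal/mol barrier in electronic energy above the complex of the two partners at B3LYP-D3(BJ)/def2-SVP in the gas phase. A single-point energy on the same geometries yields an 11.1 kcal/mol barrier in electronic energy above the complex of the two partners at ωB97M-V/def2-TZVP//B3LYP-D3(BJ)/def2-SVP in the gas phase.

The question of sequence is settled by following both contacts through the whole stretch. In the computed path, along the path C8-C9 changes before N5-C7. How is that sequence placed on the path? For the carbon-carbon contact, C8-C9 is half changed at 39% of the stretch of the path in which the bonds change. For the nitrogen-carbon contact, N5-C7 is half changed at 62% of that stretch.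

What remains is the product end, where the same two distances are to be read again, now as ring bonds, beside the energy of the closed ring. There, 99% into the stretch of the path in which the bonds change, the electronic energy at B3LYP-D3(BJ)/def2-SVP in the gas phase stands at 44.1 kcal/mol below the complex of the two partners; C8-C9 is 1.52 Å long (bond order 0.99), N5-C7 is 1.65 Å long (0.85).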